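The first thought on seeing `CC(C)(C)[C:9]1=[CH:4]C[CH:5]=[CH:3]1.FC[CH:7]=[O:1]>>CC(C)(C)[C:9]1=[CH:3][C@@H:5]2C[C@H:4]1[C@@H:7](CF)[O:1]2` would be of a carbonyl group adding across the diene of a five-membered ring.

As drawn, from left to right, this step is a hetero-Diels-Alder reaction of a diene with a heterodienophile.

Partner A is `CC(C)(C)[C:9]1=[CH:4]C[CH:5]=[CH:3]1`, which bears C3, C4, C5 and C9, and partner B is `[O:1]=[CH:7]CF`, which bears O1 and C7.

What do the drawn structures fix? In partner A the ring holds five carbons, one of them a methylene, and the tert-butyl group stands on C9. The double bonds join C4 to C9 and C3 to C5. C3 is also joined to C9, so the four carbons make one conjugated chain with its ends at C4 and C5. In partner B the carbonyl joins C7 to O1, and C7 also bears the fluoromethyl group. Two bonds form, C4-C7 and C5-O1. C4-C9 drops to a single bond, C3-C5 drops to a single bond, C7-O1 drops to a single bond, and C9-C3 rises to a double bond.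

How would the two new bonds share the work? The forecaster reasoned that the carbonyl carbon would be the electrophilic end and would bind first. It reasoned that the fluoromethyl group would make that carbon still more electrophilic. The tert-butyl group should raise the nucleophilic character of C4, the end where the carbon-carbon bond forms. The forecaster expected the carbon-carbon bond to be advanced at the saddle point, and it expected the carbon-oxygen bond to stay distinctly longer.

How high should the climb be? The forecaster thought a simple aldehyde would be a weak partner for a diene with no Lewis acid at hand. The fluoromethyl group should bring the barrier down somewhat from that of a plain alkyl aldehyde. In the forecaster's view these two points would fix the height.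

What should the transition state look like? The forecaster judged that it would be central because the carbon-carbon bond would be substantially formed.

Now to the optimised saddle point. This transition state is the exo one, and its reacting atoms form a ring of six atoms. The optimised structure has a single imaginary frequency of 464i cm-1. Within that mode, C4-C7 makes up 71% of the stretching of the two forming bonds in the imaginary mode, and C5-O1 makes up 29% of the stretching of the two forming bonds in the imaginary mode.

What lengths do the new bonds have? At the carbon end the structure has C4-C7 at 1.90 Å at the transition state, and the forecast of 2.05 Å for C4-C7 was 0.15 Å too long, which counts as a hit. At the oxygen end stands C5-O1 at 2.17 Å: the forecast of 2.45 Å for C5-O1 was 0.28 Å too long. For scale, the calculation closes the path with C4-C7 at 1.56 Å at the product end of the path and C5-O1 at 1.46 Å.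

How far have the bonds come? By bond order is meant the Wiberg bond order in the IAO basis, by charge the IAO charge, at B3LYP-D3(BJ)/def2-SVP. Here the bond order of C4-C7 at the transition state, 0.55, is larger than that of C5-O1, 0.29. The ring of partner A shows C9-C3 with a bond order of 1.41 at the transition state, C4-C9 with a bond order of 1.28 and C3-C5 with a bond order of 1.46. The carbonyl of partner B shows C7-O1 with a bond order of 1.38. C4-C7 has covered 57% of the way to its product bond order, while C5-O1 has covered 32% of the way to its product bond order. On average the two forming bonds stand at 44% of their change in bond order. The blind forecast that the transition state would be central holds: this is a central transition state.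

What of the course of the step? The path runs in one stage, and along the path C4-C7 changes before C5-O1. Between the two partners, partner A has given up 0.31 e of charge at the transition state, and partner B has taken up 0.31 e of charge at the transition state.

What does it cost to reach this structure? Unless something else is named, an energy here is an electronic energy at ωB97M-V/def2-TZVP on geometries from B3LYP-D3(BJ)/def2-SVP in the gas phase and a barrier is counted from the separated molecules. Taking the partners apart at the saddle point, the 21.5 kcal/mol of electronic energy to distort partner A, the 18.0 kcal/mol of electronic energy to distort partner B and the electronic interaction energy of -27.8 kcal/mol between them add up to the barrier of 11.7 kcal/mol in electronic energy above the separated molecules at B3LYP-D3(BJ)/def2-SVP in the gas phase. For the step as a whole, the calculation has a reaction energy of -16.4 kcal/mol between the separate, relaxed molecules of the two sides, in electronic energy at ωB97M-V/def2-TZVP//B3LYP-D3(BJ)/def2-SVP in the gas phase.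

Does a surrounding medium move the climb? Going from the gas phase to the SMD (solvation model based on density) continuum model of toluene at B3LYP-D3(BJ)/def2-SVP, in electronic energy, raises the barrier, counted from the separated molecules, by 1.1 kcal/mol. Going from the gas phase to the SMD (solvation model based on density) continuum model of acetonitrile at B3LYP-D3(BJ)/def2-SVP, in electronic energy, moves the barrier, counted from the separated molecules, by 0.9 kcal/mol: the two values count as about the same.

How high is the barrier, then, across the methods? One set of structures, the saddle point and the minima on both sides as optimised at B3LYP-D3(BJ)/def2-SVP, gives a barrier in electronic energy above the separated molecules in the gas phase of 11.7 kcal/mol at B3LYP-D3(BJ)/def2-SVP, 15.9 kcal/mol at M06-2X/6-311+G(d,p), 13.1 kcal/mol at M06-2X/6-31G(d), 8.9 kcal/mol at PBE0-D3(BJ)/def2-SVP and 16.3 kcal/mol at ωB97M-V/def2-TZVP. The blind forecast of 16.0 kcal/mol for the barrier in electronic energy above the separated molecules at ωB97M-V/def2-TZVP//B3LYP-D3(BJ)/def2-SVP in the gas phase was 0.3 kcal/mol too low, which counts as a hit.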